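The azide `Fc1cccc([N:6]=[N+:3]=[N-:7])c1` carries its chain of N6, N3 and N7 on an aryl ring: N6 is bonded to a ring carbon, and a fluorine atom stands meta to that carbon. N3 is the central atom, with the formal positive charge, and N7 is the terminal atom, with the formal negative charge. In the alkyne `FC(F)(F)C[C:1]#[CH:4]`, C4 bears a hydrogen atom and C1 bears a methylene group, which in turn carries a trifluoromethyl group.

The whole step is drawn as `Fc1cccc([N:6]=[N+:3]=[N-:7])c1.FC(F)(F)C[C:1]#[CH:4]>>Fc1cccc(-[n:6]2[n:3][n:7][c:1](CC(F)(F)F)[cH:4]2)c1`. In the product `Fc1cccc(-[n:6]2[n:3][n:7][c:1](CC(F)(F)F)[cH:4]2)c1`, a five-membered ring holds N6, N3, N7, C1 and C4. N6-C4 and N7-C1 are the two new bonds, so the aryl ring stands on N6, next to the ring carbon that bears hydrogen, and the methylene group stands on C1, next to N7. The step drawn here, read from left to right, is a 1,3-dipolar cycloaddition of an azide to an alkyne.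

The saddle point and the minima on both sides were optimised at B3LYP-D3(BJ)/def2-SVP, and every other level here is a single point on those structures. How high is the barrier at the geometry's own level? What does each of the other levels give, for the barrier and for the reaction energy? Unless something else is named, an energy here is an electronic energy at B3LYP-D3(BJ)/def2-SVP in the gas phase and a barrier is counted from the separated molecules.

The calculation arrives at a barrier that comes to 13.7 kcal/mol above the separated molecules, in electronic energy at B3LYP-D3(BJ)/def2-SVP in the gas phase. A first single point gives a barrier that comes to 13.6 kcal/mol above the separated molecules, in electronic energy at PBE0-D3(BJ)/def2-SVP//B3LYP-D3(BJ)/def2-SVP in the gas phase. A second one gives a barrier that comes to 19.5 kcal/mol above the separated molecules, in electronic energy at M06-2X/6-311+G(d,p)//B3LYP-D3(BJ)/def2-SVP in the gas phase. The third yields a barrier that comes to 19.4 kcal/mol above the separated molecules, in electronic energy at ωB97M-V/def2-TZVP//B3LYP-D3(BJ)/def2-SVP in the gas phase. The fourth yields a barrier that comes to 21.3 kcal/mol above the separated molecules, in electronic energy at ωB97X-D/def2-TZVP//B3LYP-D3(BJ)/def2-SVP in the gas phase.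

Now the reaction energies, in the same order. The geometry's own level gives a -73.3 kcal/mol reaction energy between the separate, relaxed molecules of the two sides, in electronic energy at B3LYP-D3(BJ)/def2-SVP in the gas phase. The first single point supplies a -82.2 kcal/mol reaction energy between the separate, relaxed molecules of the two sides, in electronic energy at PBE0-D3(BJ)/def2-SVP//B3LYP-D3(BJ)/def2-SVP in the gas phase. The second supplies a -72.4 kcal/mol reaction energy between the separate, relaxed molecules of the two sides, in electronic energy at M06-2X/6-311+G(d,p)//B3LYP-D3(BJ)/def2-SVP in the gas phase. The third brings a -73.3 kcal/mol reaction energy between the separate, relaxed molecules of the two sides, in electronic energy at ωB97M-V/def2-TZVP//B3LYP-D3(BJ)/def2-SVP in the gas phase. The fourth brings a -72.0 kcal/mol reaction energy between the separate, relaxed molecules of the two sides, in electronic energy at ωB97X-D/def2-TZVP//B3LYP-D3(BJ)/def2-SVP in the gas phase.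

How far does each barrier lie from that of the geometry's own level? In electronic energy in the gas phase, the change from B3LYP-D3(BJ)/def2-SVP to PBE0-D3(BJ)/def2-SVP//B3LYP-D3(BJ)/def2-SVP moves the barrier, counted from the separated molecules, by 0.1 kcal/mol: the two values count as about the same. For the next level, in electronic energy in the gas phase, the change from B3LYP-D3(BJ)/def2-SVP to M06-2X/6-311+G(d,p)//B3LYP-D3(BJ)/def2-SVP raises the barrier, counted from the separated molecules, by 5.8 kcal/mol. Then, in electronic energy in the gas phase, the change from B3LYP-D3(BJ)/def2-SVP to ωB97M-V/def2-TZVP//B3LYP-D3(BJ)/def2-SVP raises the barrier, counted from the separated molecules, by 5.7 kcal/mol. Finally, in electronic energy in the gas phase, the change from B3LYP-D3(BJ)/def2-SVP to ωB97X-D/def2-TZVP//B3LYP-D3(BJ)/def2-SVP raises the barrier, counted from the separated molecules, by 7.6 kcal/mol.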